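Good morning, everyone; start with the groups, as the structures draw them. Here is the reaction: `C/[N:8]=[N+:1](\C)[N-:7]C(=O)C(F)(F)F.CS[C:3]#[C:4]C>>CS[C:3]1=[C:4](C)[N:8](C)[N:1](C)[N:7]1C(=O)C(F)(F)F`. On the left you have a chain of three nitrogens, N8, N1 and N7. N8 is the end that carries a methyl group and has a double bond to N1. N1, in the middle, carries the second methyl group and the formal positive charge. N7, at the other end, carries the formal negative charge and the trifluoroacetyl group: its neighbour is a carbonyl carbon, and that carbon holds the trifluoromethyl group. Now the other partner, `C[C:4]#[C:3]SC`. Its triple bond joins C3 and C4. C3 bears the methylthio group, with sulfur directly on the carbon, and C4 bears a plain methyl group.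

Compare the two sides and you can read off what must change. N8-C4 forms, which puts the methyl-bearing nitrogen end on the methyl-bearing carbon. N7-C3 forms, which puts the acylated nitrogen on the carbon with the sulfur. N8-N1 drops to a single bond. C3 and C4 stay joined, by a triple bond on the left and a double bond on the right. The drawn product has a ring of five atoms: N8, N1, N7, C3 and C4. The formal charges on N1 and N7 are gone from that drawing.

The step drawn here, read from left to right, is a 1,3-dipolar cycloaddition of an azimine to an alkyne.

You want numbers now, so you need the terms they come in. Energies are given in electronic energy at B3LYP-D3(BJ)/def2-SVP in the gas phase and a barrier is counted from the complex of the two partners, unless something else is named. Bond orders are Wiberg bond orders in the IAO basis. The path has a single stage.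

Keep your eyes on C3, C4, N7 and N8 as we go along it. Where does the transition state lie? The transition state is reached at 35% of the stretch of the path in which the bonds change. And how far have the two forming bonds come there? The two forming bonds have made 28% of their change in bond order at the transition state, on average: by that measure (under 40% early, over 60% late) it is early; where it lies on the way, in per cent of the stretch, is another measure. Look at N8-C4 and N7-C3 at that place: 35% into the stretch of the path in which the bonds change, the electronic energy at B3LYP-D3(BJ)/def2-SVP in the gas phase stands at 17.3 kcal/mol above the complex of the two partners; N8-C4 is 2.04 Å long (bond order 0.39), N7-C3 is 2.37 Å long (0.22). How high is that saddle point? The climb comes out as a barrier of 17.3 kcal/mol at B3LYP-D3(BJ)/def2-SVP in the gas phase, in electronic energy, above the complex of the two partners, beside a barrier of 21.0 kcal/mol at ωB97M-V/def2-TZVP//B3LYP-D3(BJ)/def2-SVP in the gas phase, in electronic energy, above the complex of the two partners.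

Stay with N8-C4 and N7-C3 and go on along the path: 76% into the stretch of the path in which the bonds change, the electronic energy at B3LYP-D3(BJ)/def2-SVP in the gas phase stands at 9.7 kcal/mol below the complex of the two partners; N8-C4 is 1.46 Å long (bond order 1.02), N7-C3 is 1.86 Å long (0.69). From the point at 76% of that stretch the energy has 39.3 kcal/mol yet to fall to the minimum at the product end of the path. The calculation gives a reaction energy of -49.0 kcal/mol at B3LYP-D3(BJ)/def2-SVP in the gas phase, in electronic energy, between the minima at the two ends of the path.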